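`CC(=O)O[C:6](=[CH2:3])[CH-:9][N+:5]#[C:7]C>>CC(=O)O[C:6]1=[CH:9][N:5]=[C:7](C)[CH2:3]1`

`C[C:7]#[N+:5][CH-:9][C:6](Oc1ccccc1)=[CH2:3]>>C[C:7]1=[N:5][CH:9]=[C:6](Oc2ccccc2)[CH2:3]1`

The two reactions shown share their class: either one, taken from left to right as drawn, is a 1,5-electrocyclisation of a C-vinyl nitrile ylide.

Same chain of reacting atoms in the acetoxy member and the phenoxy member: C3, C6, C9, N5, C7, in that order on the left-hand side. Each left-hand side is one open-chain molecule. C3 is a terminal methylene carbon, double-bonded to C6; C9 carries one hydrogen and a formal negative charge; N5 carries a formal positive charge and is triple-bonded to C7. Each right-hand side is one neutral molecule with a five-membered ring made of those same five atoms. The new bond is C7-C3, which closes the ring. C6-C3 drops to a single bond, C9-C6 rises to a double bond, and C7-N5 drops from a triple to a double bond. As drawn, no bond is lost outright; what is gone is the pair of formal charges on C9 and N5. The one group that changes from member to member is joined through its oxygen to C6: an acetoxy group in the acetoxy member, a phenoxy group in the phenoxy member. On the left-hand side it sits on the alkene carbon next to C9; on the right-hand side it sits on the same atom, now a ring carbon. Either way, it stands directly on an atom whose bonds change.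

Neither kind of energy has structures of its own: structures and harmonic frequencies are those of B3LYP-D3(BJ)/def2-SVP; for both members the reaction energy is taken between the reactant and the product, each at its lowest located minimum, right-hand side less left-hand side; two reaction energies within 1.0 kcal/mol of each other are too close to call; otherwise the more negative one is named as the lower; only the kind of energy changes; level and medium stay B3LYP-D3(BJ)/def2-SVP and the gas phase; the conditions behind a free energy are an ideal gas at 1 atm for each molecule, and 298.15 K.

For the reaction energy in electronic energy the calculation returns -40.5 kcal/mol for the acetoxy member and -38.9 kcal/mol for the phenoxy member: the acetoxy member is lower in reaction energy by 1.6 kcal/mol.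

The acetoxy member has a reaction energy of -36.7 kcal/mol in free energy, the phenoxy member one of -34.8 kcal/mol: the acetoxy member is lower in reaction energy by 1.9 kcal/mol.

Subtracting the acetoxy member's reaction energy from the phenoxy member's gives the energy of a formal exchange: the phenoxy member's reaction forwards, the acetoxy member's backwards.

Between electronic energy and free energy the shifts in reaction energy are +3.8 kcal/mol for the acetoxy member, +4.1 kcal/mol for the phenoxy member; the difference was +1.6 kcal/mol and becomes +1.9 kcal/mol: a change of 0.3 kcal/mol.

From 98 reactions of this class 112 pairs were formed and counted: signs aside, the median is 3.9 kcal/mol for a reaction energy's shift and 0.6 kcal/mol for a difference's change, and 1.1 kcal/mol bounds the change in eight pairs out of ten; a lower member is named in electronic energy in 81 pairs; in free energy that member stays lower in 78, gives way in none, and the call is too close in 3; this pair is part of that count.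

In the case of one more pair from this class, estimate the difference in free energy by the one in electronic energy; eight times out of ten the two lie within 1.1 kcal/mol; the ranking is kept in 78 of 81 ranked pairs; one reaction energy alone shifts by 3.9 kcal/mol in the median, at least double the 0.6 kcal/mol of a difference; the counts compare one setting with the other and give no verdict on the harmonic treatment.

This pair's own difference changes by 0.3 kcal/mol between the two settings, within the rule's 1.1 kcal/mol; the ranking is the same both times: the acetoxy member lies lower in electronic energy and in free energy.

How often such an estimate holds was counted on some computed cases of the class; for further cases it may hold less often.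

B3LYP-D3(BJ)/def2-SVP puts the electronic reaction energies too high: on the same geometries ωB97M-V/def2-TZVP gives -48.1 kcal/mol for the acetoxy member and -47.1 kcal/mol for the phenoxy member.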